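`C[C:1]1(C)[N:7]=[N:8][C:3](CCC#N)(CCC#N)[S:4]1`

Two methyl groups sit on C1 and two cyanoethyl chains sit on C3 in `C[C:1]1(C)[N:7]=[N:8][C:3](CCC#N)(CCC#N)[S:4]1>>C[C:1](C)=[S+:4][C-:3](CCC#N)CCC#N.[N:7]#[N:8]`. As drawn, from left to right, this step is a loss of dinitrogen from a 2,5-dihydro-1,3,4-thiadiazole to a reactive thiocarbonyl ylide, which goes on to a thiirane in the Barton-Kellogg olefination. The reactant is a neutral five-membered ring with three kinds of ring atom: carbon at C1 and C3, nitrogen at N7 and N8, and sulfur at S4. Each of the two ring carbons is quaternary, carrying two carbon substituents and two ring neighbours, one of them nitrogen and the other sulfur. The sulfur atom S4 bridges C1 and C3 on one side of the ring, and the two nitrogen atoms, joined by the double bond N7-N8, bridge them on the other side. Two methylene groups separate C3 from the cyano group in each chain. Two bonds break in this step: C1-N7 and N8-C3. These are the two ring bonds that tie the nitrogen pair to the carbon atoms, and their loss opens the ring on both sides of that pair. The nitrogen pair leaves as a separate molecule, in which N7-N8 is a triple bond. The organic product is an open chain with S4 as its central link, and C1-S4 rises to a double bond. C1 now bears three substituents and S4 a formal positive charge, while C3 has three substituents and a formal negative charge; the two formal charges cancel in the neutral molecule. The two barriers told here count from the reactant at its lowest located minimum; in this class one molecule passes through the saddle point; all at B3LYP-D3(BJ)/def2-SVP, geometries and harmonic frequencies too, as an ideal gas at 298.15 K and 1 atm. To reach a free energy of activation the electronic barrier is corrected for zero-point energy, for thermal enthalpy and, through minus the temperature times its change, for entropy. This step's barrier: 30.4 kcal/mol in electronic energy, 27.4 kcal/mol in free energy; the correction is -3.0 kcal/mol. A lone molecule gives up neither its translation nor much of its rotation on the way up, so the entropy term stays small: -0.6 kcal/mol. The corrections of 36 counted steps of the class have a median of -2.4 kcal/mol; four fifths lie from -3.5 kcal/mol to -1.8 kcal/mol; the step told here lies inside that range. Once 2.4 kcal/mol was taken off, the electronic barrier came within the margin, 1.1 kcal/mol, of the barrier in free energy in at least four of five counted steps; estimate a further step likewise. 30.4 kcal/mol less 2.4 kcal/mol leaves 28.0 kcal/mol; computed: 27.4 kcal/mol; the gap, 0.6 kcal/mol, lies inside the margin.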